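Let's start with what you can read off the drawing. Here is the methoxy member: `CO/[CH:3]=[CH:9]/[CH:8]=[CH2:7].N#C[C:6](C#N)=[CH2:2]>>CO[C@@H:3]1[CH:9]=[CH:8][CH2:7][CH2:2][C:6]1(C#N)C#N`. The chloro member has the same skeleton and the same partner, and its diene is `C=C/C=C/Cl`.

What sits where? The partner, `[CH2:2]=[C:6](C#N)C#N`, carries two cyano groups on C6 and only hydrogens on C2. The diene has a bare methylene end at C7 and, at its other end, C3, which bears the one group that varies: methoxy in one member, chloro in the other. Now count the bonds that must form. There are two, C7-C2 and C3-C6, and a ring of six atoms closes. C8-C9 rises to a double bond, while C3-C9, C7-C8 and C2-C6 drop to single bonds. So the change is placed directly on an atom that gains a bond, and that atom ends up bonded to the carbon with the two cyano groups.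

Here are your questions, then. What does this one swap do to the barrier? What does it do to C3-C6, the bond on the group's own carbon? And what happens at the other end of the diene, at C7-C2?

Energies are given in electronic energy at ωB97M-V/def2-TZVP//B3LYP-D3(BJ)/def2-SVP in the gas phase and a barrier is counted from the separated molecules, unless something else is named. Take the barrier now. From the methoxy member to the chloro member the barrier in electronic energy above the separated molecules at ωB97M-V/def2-TZVP//B3LYP-D3(BJ)/def2-SVP in the gas phase goes up by 6.0 kcal/mol, from 7.5 kcal/mol to 13.5 kcal/mol.

For the bonds you need one more convention. By bond order is meant the Wiberg bond order in the IAO basis, at B3LYP-D3(BJ)/def2-SVP.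

Walk to the transition state of each member, and begin where the change was made. How long is C3-C6 there? C3-C6 at the transition state of the methoxy member, 2.86 Å, is longer than that bond at the transition state of the chloro member, 2.75 Å. Then the other new bond: what about C7-C2, and how far have the two forming bonds come on average? The two members are about the same in the C7-C2 distance and the mean share of their change in bond order that the two forming bonds have made, all at the transition state.

Inside each member, which of the two bonds has come further? At the transition state of the methoxy member, C3-C6 is less advanced than C7-C2, and C7-C2 is further along than C3-C6 at the transition state of the chloro member. Where along the path does the transition state stand? The transition state is early in both members.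

How evenly do the two bonds change? The measure here is the synchronicity, and the synchronicity at the transition state of the chloro member, 0.47, is larger than that at the transition state of the methoxy member, 0.35. Where does each member end up once the ring has closed? The reaction energy in electronic energy between the separate, relaxed molecules of the two sides at ωB97M-V/def2-TZVP//B3LYP-D3(BJ)/def2-SVP in the gas phase for the chloro member, -44.6 kcal/mol, is lower than that for the methoxy member, -41.9 kcal/mol.

Does the C3-C6 distance at the transition state go along with the barrier?

In this pair the lower barrier in electronic energy above the separated molecules at ωB97M-V/def2-TZVP//B3LYP-D3(BJ)/def2-SVP in the gas phase goes with the longer C3-C6 distance at the transition state.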